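`C[C:6]1=[C:9](Br)[CH2:7][C:1](=O)[O:8][CH2:4]1>>C[C:6]([C:9](Br)=[CH2:7])=[CH2:4].O=[C:1]=[O:8]`

`C[C:6]1=[C:9](F)[CH2:7][C:1](=O)[O:8][CH2:4]1>>C[C:6]([C:9](F)=[CH2:7])=[CH2:4].O=[C:1]=[O:8]`

Read from left to right, both reactions drawn here are of one class: each is a retro-hetero-Diels-Alder loss of carbon dioxide from a 3,6-dihydro-2-pyranone to a diene.

Common to the bromo member and the fluoro member is the reactant's six-membered ring, a cyclic ester that runs C1, O8, C4, C6, C9, C7 and back to C1. C1 is the carbonyl carbon, O8 the ring oxygen, C6 carries a methyl group, and a double bond joins C6 and C9. In both reactions two bonds break, C7-C1 and C4-O8, and no bond forms between atoms that were apart. Along the ring, C7-C9 and C6-C4 each rise to a double bond, C9-C6 drops to a single bond, and O8-C1 rises to a double bond. The one group changed is the halogen on C9: bromine in the bromo member, fluorine in the fluoro member. C9 loses no bond; it stands next to C7, which gives up its bond to C1. The products are carbon dioxide, which holds C1 and O8, and a diene that ends in the methylene carbons C4 and C7 and keeps the methyl group and the halogen.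

Electronic energy and the gas phase apply to every barrier here; for either member a barrier is the height above the reactant at its lowest located minimum; the energies at both levels rest on the geometries optimised at B3LYP-D3(BJ)/def2-SVP; at 1.0 kcal/mol or less a gap counts as too close to call. At M06-2X/def2-TZVP one finds a barrier of 48.4 kcal/mol for the bromo member and of 45.4 kcal/mol for the fluoro member; the fluoro member's is the lower by 3.0 kcal/mol. The bromo member comes to a barrier of 46.8 kcal/mol at ωB97M-V/def2-TZVP, the fluoro member to one of 43.4 kcal/mol, a gap of 3.4 kcal/mol with the fluoro member as the lower. Between M06-2X/def2-TZVP and ωB97M-V/def2-TZVP the two barriers move by -1.6 kcal/mol (the bromo member) and -2.0 kcal/mol (the fluoro member); the gap between the two, counted as the fluoro member's barrier less the bromo member's, changes from -3.0 kcal/mol to -3.4 kcal/mol, by 0.4 kcal/mol. With 387 pairs of 306 reactions of this class counted, a single barrier moves by a median of 1.5 kcal/mol, the gap of a pair by a median of 0.2 kcal/mol, signs left aside; eight of ten gaps stay within 0.4 kcal/mol; counted over the 255 pairs whose gap is called at M06-2X/def2-TZVP: the same order at ωB97M-V/def2-TZVP in 243, the other order in none, too close to call in 12; this pair is among those counted. Where a further pair of the class comes in, the gap at ωB97M-V/def2-TZVP is usually found within 0.4 kcal/mol of the gap at M06-2X/def2-TZVP; a single barrier is another matter: its median move, 1.5 kcal/mol, is at least twice the gap's, 0.2 kcal/mol; what is counted is what the change of level does to a pair's gap, not the error of either level. With 0.4 kcal/mol, the move of this pair's gap lies within the allowance of 0.4 kcal/mol; and the order stands: the lower barrier is the fluoro member's at M06-2X/def2-TZVP and at ωB97M-V/def2-TZVP.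

How often such an estimate holds was counted on some computed cases of the class; for further cases it may hold less often.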